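In `C=C[C:7]#[N+:8][O-:4].C/[CH:9]=[N:3]/c1ccccc1>>C=C[C:7]1=[N:8][O:4][C@@H:9](C)[N:3]1c1ccccc1` two bonds have to be made, C7-N3 and O4-C9, and the other changes lie in bonds that stay in place: N3-C9 drops to a single bond, C7-N8 is drawn triple on the left and double on the right, and N8-O4 is drawn single on both sides. The step drawn here, read from left to right, is a 1,3-dipolar cycloaddition of a nitrile oxide to an imine.

The nitrile oxide `C=C[C:7]#[N+:8][O-:4]` brings a chain of three reacting atoms: C7, N8 and O4. C7 carries a vinyl group and is joined by the triple bond to N8. N8 bears the formal positive charge and is joined to O4, which bears the formal negative charge and has no other bonding partner. The carbon-carbon double bond of the vinyl group appears unchanged in the product.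

The imine `C/[CH:9]=[N:3]/c1ccccc1` brings the double bond between C9 and N3. C9 bears a methyl group and one hydrogen; N3 bears a phenyl ring and has no hydrogen. The ends of the chain pair with the ends of this double bond: C7 with N3, and O4 with C9. At the saddle point the reacting atoms form a ring of five atoms. Every atom of both reactants stands in the product, and no bond is broken outright.

The product `C=C[C:7]1=[N:8][O:4][C@@H:9](C)[N:3]1c1ccccc1` holds a new five-membered ring and is drawn with neither formal charge. C7 now bears the vinyl group, N3 and a double bond to N8; N3 bears C7, C9 and the phenyl ring; C9 bears O4, N3, the methyl group and one hydrogen, and is a stereocentre drawn with one defined configuration.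

Electronic energies in the gas phase, barriers from the separated molecules; both levels on geometries from B3LYP-D3(BJ)/def2-SVP. From B3LYP-D3(BJ)/def2-SVP to B3LYP-D3(BJ)/def2-TZVP this step's barrier goes from 3.9 kcal/mol to 7.4 kcal/mol: by +3.5 kcal/mol. The 66 steps of its class computed alike show +3.1 kcal/mol in the median for that change, eight of ten between +2.1 kcal/mol and +4.2 kcal/mol: this step lies inside that span. What to allow for on a next step of this class computed alike: 1.1 kcal/mol around the barrier at B3LYP-D3(BJ)/def2-SVP with the class's median added, as in eight of ten or more of these steps. For this step too the sum came within the allowance: 7.0 kcal/mol, 0.4 kcal/mol from its barrier at B3LYP-D3(BJ)/def2-TZVP; with nothing added the two barriers lie 3.5 kcal/mol apart; this step is one of the 66 steps counted.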